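As drawn, the reactant `N[C:1](O)([CH:5]=O)[CH:7]=[C:8]=[CH2:4]` has a saturated carbon, C1, that bears four different things: an amino group, a hydroxyl group, the formyl carbon C5, and the chain carbon C7. C7 opens an allene, with C8 as its middle carbon and the methylene carbon C4 as its end. In the product `N/[C:1](O)=[CH:7]\[C:8]([CH:5]=O)=[CH2:4]` the formyl group stands on C8, while the amino and hydroxyl groups remain on C1.

Which bonds must change to get from one drawing to the other? C1-C5 breaks and C8-C5 forms. C1-C7 rises to a double bond, and C8-C7 drops to a single bond. The reacting atoms C1, C7, C8 and C5 make up a ring of four atoms at the transition state.

What would one expect from the structures alone? The forecaster reasoned that the amino and hydroxyl groups would weaken the bond from C1 to the formyl carbon by steadying positive character at C1. It reasoned that the same groups would push electron density through C7 toward C8. The forecaster thought that this push and pull should make the climb easier than for a bare acyl shift, but it expected the bridging over the rigid allene to keep the shift costly. The forecaster expected the old bond to lengthen first, since loosening it should free the two groups to steady C1, and it expected the new bond to form afterward as the formyl carbon swings over. It pictured a single stage, with the transition state expected near the middle of the change.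

Two conventions are needed to follow the path. For the energies, barriers are counted from the minimum at the reactant end of the path; unless something else is named they are given in electronic energy, in the gas phase, at B3LYP-D3(BJ)/def2-SVP. For the bonds, by bond order is meant the Wiberg bond order in the IAO basis.

Where do the atoms stand at the reactant end of the stretch? The thing to look at is the formyl carbon between its old partner and its new one: at 1% of the stretch of the path in which the bonds change the electronic energy at B3LYP-D3(BJ)/def2-SVP in the gas phase is 22.2 kcal/mol above the minimum at the reactant end of the path, with C8-C5 at 2.34 Å (bond order 0.08), C1-C5 at 1.56 Å (0.87).

How high is the top? The calculation gives a 53.2 kcal/mol barrier in electronic energy above the minimum at the reactant end of the path at B3LYP-D3(BJ)/def2-SVP in the gas phase. On the same geometries it gives a 55.2 kcal/mol barrier in electronic energy above the minimum at the reactant end of the path at ωB97M-V/def2-TZVP//B3LYP-D3(BJ)/def2-SVP in the gas phase. On the height: the blind forecast of 29.0 kcal/mol for the barrier in electronic energy above the minimum at the reactant end of the path at B3LYP-D3(BJ)/def2-SVP in the gas phase came out 24.2 kcal/mol too low.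

Where on the path does the top lie? In the calculation, the transition state lies at 31% of the stretch of the path in which the bonds change. On the position: the blind forecast that the transition state would be central holds: judged by how far the bond changes have come, the transition state is central.

Do the two bonds to C5 change one by one? In the calculation, C1-C5 and C8-C5 are about equally far along at the transition state. On the sequence: the blind forecast that C1-C5 would change before C8-C5 along the path stays open: the calculation does not settle it.

What does the molecule look like past the top? Again the two distances from C5 are what to watch: at 49% of the stretch of the path in which the bonds change the electronic energy at B3LYP-D3(BJ)/def2-SVP in the gas phase is 35.9 kcal/mol above the minimum at the reactant end of the path, with C8-C5 at 1.63 Å (bond order 0.83), C1-C5 at 2.08 Å (0.19).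

Is there any pause on the way? On the shape of the path: the blind forecast that the path would run in one stage holds: the path has a single stage.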